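A: Bonds to be made and broken in `CC(=O)O[C@H:8]1[C:5](=O)[C:1](C)=[C:7]1C>>CC(=O)O/[CH:8]=[C:7](\C)[C:1](C)=[C:5]=O`: C5-C8 breaks, and no bond forms between atoms that were apart.

B: One break for the whole step? The product as drawn has a different pattern of double bonds.

A: Three other bonds change their drawn order. C5-C1 rises to a double bond, C7-C8 rises to a double bond, and C1-C7 drops to a single bond.

B: Walk me through the reactant. What is bonded to what?

A: The ring has four members: C8, C5, C1 and C7. C5 carries the carbonyl oxygen. C1 and C7 each carry a methyl group and share the ring double bond. C8 carries the acetoxy group and a hydrogen.

B: And once C5-C8 has gone?

A: The ring is open, and the same carbons form a chain: C8, C7, C1, C5. C5 has double bonds to C1 and to its oxygen, and that end of the chain is a ketene. At the other end, C8 is double-bonded to C7.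

B: Which neighbours does each carbon keep?

A: C1 keeps C5, C7 and its methyl carbon. C7 keeps C1, C8 and its methyl carbon. C5 keeps C1 and its oxygen, and C8 keeps C7, the acetoxy oxygen and its hydrogen.

B: What becomes of C8 as a stereocentre?

A: It is a stereocentre in the reactant and an alkene carbon in the product, and the product is drawn with the acetoxy group on the same side of that double bond as the methyl group on C7.

B: Do the substituents take part in the bond changes?

A: The bonds inside the acetoxy group and the methyl groups are drawn alike on both sides.

B: How high is the step, then?

A: Each number in a solvent rests on single points at the gas-phase geometries, in electronic energy at B3LYP-D3(BJ)/def2-SVP, and is set against the gas phase; the barrier is counted from the minimum at the reactant end of the path; up to 0.5 kcal/mol counts as about the same. For this ring opening the calculation finds a barrier of 24.4 kcal/mol in the gas phase.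

B: For acetonitrile, the conductor-like model raises the barrier by 1.6 kcal/mol; SMD raises it by 2.1 kcal/mol.

A: For toluene, the conductor-like model raises the barrier by 0.9 kcal/mol; SMD raises it by 1.5 kcal/mol.

B: In the conductor-like model the barrier comes out 0.7 kcal/mol higher in acetonitrile than in toluene.

A: By charge is meant the IAO charge. The labelled atoms are C1, C5, C7 and C8, the carbons of the ring drawn in the reactant, and the bonds that change at them are C5-C8, C5-C1, C7-C8 and C1-C7.

B: Signs aside, the labelled atoms bear 0.13 e more charge at the transition state than at the reactant end of the path.

A: Take 100 steps computed alike whose labelled atoms bear over 0.10 e more charge, signs aside, at the transition state: acetonitrile in the conductor-like model lowers the barrier in 64 of them, leaves it about the same in 21 and raises it in 15; this step is among the 15 with the higher barrier; in SMD acetonitrile raises this step's barrier.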